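In `CCCc1ccc[n:6]c1.C[C:9](=[O:5])[O:8][OH:3]>>CCCc1ccc[n+:6]([O-:3])c1.C[C:9]([OH:5])=[O:8]`, the bonds N6-O3 and H3-O5 have to be made, and the bonds O3-H3 and O3-O8 have to be broken. As drawn, from left to right, this step is an oxidation of a pyridine at nitrogen to its N-oxide by a peracid. Two molecules stand on the left. One is a pyridine: a six-membered ring of five carbons and the nitrogen N6, with a propyl chain on the ring carbon separated from N6 by one further ring carbon. The other is peracetic acid, in which C9 carries a methyl group, a double bond to O5 and a single bond to O8, while O8 is linked to O3 and O3 to H3. Two molecules stand on the right as well: the N-oxide of that pyridine and acetic acid. O3 passes from O8 to N6, and H3 passes from O3 to O5. N6 has two ring neighbours and no charge in the pyridine; in the N-oxide, O3 is its third neighbour, N6 bears a formal positive charge and O3 a formal negative charge. O3 has N6 as its one neighbour there. In the acid, O8-C9 rises to a double bond and C9-O5 drops to a single bond, and O5 carries the former H3. A reaction energy is the difference between the separate, relaxed molecules of the two sides; both levels are run on one set of geometries, from B3LYP-D3(BJ)/def2-SVP; the comparison is of electronic energies in the gas phase. The reaction energy of this step is -26.1 kcal/mol at B3LYP-D3(BJ)/def2-SVP, -25.4 kcal/mol at B3LYP-D3(BJ)/def2-TZVP; the shift is +0.7 kcal/mol. Among the 58 steps counted for this class, the shift has its median at +0.9 kcal/mol; +0.8 kcal/mol to +1.5 kcal/mol holds eight of ten; this step, one of those counted, lies under that span. For a further step in this class, add 0.9 kcal/mol to the value at B3LYP-D3(BJ)/def2-SVP, and the result estimates its reaction energy at B3LYP-D3(BJ)/def2-TZVP; the margin is 0.6 kcal/mol (how far the span above reaches from its median); the margin tells how well the one level can stand in for the other in this class, not how accurate either is. Worked on this step, -26.1 kcal/mol plus 0.9 kcal/mol makes -25.2 kcal/mol; the value computed at B3LYP-D3(BJ)/def2-TZVP is -25.4 kcal/mol, a gap of 0.2 kcal/mol, inside the margin; a step beyond the span's end nearer the median can still lie inside the margin, which is the span's longer side.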